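`O=[c:2]1[o:7][n:6][c:1](-[c:3]2ccc(-c3cccnc3)nc2)[o:9]1`

One bond has to be made, C3-N6, and three have to be broken, C3-C1, N6-O7 and C2-O9, in the labelled reaction `O=[c:2]1[o:7][n:6][c:1](-[c:3]2ccc(-c3cccnc3)nc2)[o:9]1>>O=[C:2]=[O:7].c1cncc(-c2cc[c:3]([N:6]=[C:1]=[O:9])cn2)c1`. The step drawn here, read from left to right, is a loss of carbon dioxide from a dioxazolone to an isocyanate (the Lossen type). The reactant is a bipyridine with a dioxazolone on one of its two pyridine rings. The dioxazolone is a five-membered ring of two carbons, two oxygens and one nitrogen. Its atoms run C2, O7, N6, C1, O9 and back to C2. C2 stands between O7 and O9 and carries a carbonyl oxygen outside the ring. C1 stands between N6 and O9 and carries the pyridine ring through C3. C3 is a ring carbon of that pyridine, and both of its ring neighbours bear hydrogen; one of these neighbours is bonded to the ring nitrogen. The ring carbon opposite C3 carries the second pyridine, joined through a carbon with one further carbon between it and its own nitrogen. The two products are neutral molecules, as is the reactant. One product is carbon dioxide, in which C2 holds O7 and the former carbonyl oxygen, and O7-C2 rises to a double bond. The other product is the isocyanate of the bipyridine. Here C3 is bonded to N6 in place of C1, N6 has C3 and C1 as its two neighbours, and C1-O9 rises to a double bond, with O9 as the end of the chain. The geometries come from B3LYP-D3(BJ)/def2-SVP and stay the same at both levels; the comparison is of electronic energies in the gas phase; reaction energies are differences between the separate, relaxed molecules of the two sides. The reaction energy of this step is -41.7 kcal/mol at B3LYP-D3(BJ)/def2-SVP, -45.4 kcal/mol at B3LYP-D3(BJ)/def2-TZVP, a shift of -3.7 kcal/mol. For this class (256 counted steps), the shift has a median of -3.9 kcal/mol, eight of ten from -4.5 kcal/mol to -3.5 kcal/mol; this step, one of those counted, lies inside that span. For a further step in this class, the class's rule gives that step's reaction energy at B3LYP-D3(BJ)/def2-TZVP as the one at B3LYP-D3(BJ)/def2-SVP less 3.9 kcal/mol; 0.6 kcal/mol is the margin (how far that span reaches from its median); that margin is on the change of level alone. On this step: -41.7 kcal/mol less 3.9 kcal/mol gives -45.6 kcal/mol; the value computed at B3LYP-D3(BJ)/def2-TZVP is -45.4 kcal/mol; the two values lie 0.2 kcal/mol apart, inside the margin.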